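`c1cncc([C@H:7]2[N:4]=[CH:3][CH2:5]2)c1`

One bond has to break, C5-C7, the ring bond between the methylene carbon and the carbon that carries the pyridine ring. No bond has to be made between atoms that start apart. The reaction as drawn is `c1cncc([C@H:7]2[N:4]=[CH:3][CH2:5]2)c1>>c1cncc(/[CH:7]=[N:4]/[CH:3]=[CH2:5])c1`. The other three bonds stay in place and change order: C5-C3 rises to a double bond, N4-C7 rises to a double bond, and C3-N4 drops to a single bond.

The reactant holds a four-membered ring with one double bond in it, and a pyridine ring hangs off that small ring. Walk round the small ring: C7 carries the pyridine ring and one hydrogen, N4 sits between C7 and C3 with its double bond to C3, C3 carries one hydrogen, and C5 is a methylene group joined back to C7. The product has no small ring left. In that open chain the pyridine ring stands on C7, C7 is doubly bonded to N4, N4 is singly bonded to C3, and C3 is doubly bonded to C5, a methylene end. C7 is drawn as a stereocentre on the left and as a double-bonded carbon on the right. No bond of the pyridine ring changes.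

As drawn, from left to right, this step is a four-electron ring opening of a 1-azetine.

Two things stay open for anyone planning around this ring: how high the pass is and where it lies. Unless something else is named, an energy here is an electronic energy at B3LYP-D3(BJ)/def2-SVP in the gas phase, and a barrier is counted from the minimum at the reactant end of the path. The charges are IAO charges and the bond orders are of Wiberg's kind, in the IAO basis.

The bond to watch along the path is C5-C7. 25% into the stretch of the path in which the bonds change, the electronic energy at B3LYP-D3(BJ)/def2-SVP in the gas phase stands at 22.4 kcal/mol above the minimum at the reactant end of the path; C5-C7 is 1.96 Å long (bond order 0.76).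

Where does the transition state lie? The transition state lies at 40% of the stretch of the path in which the bonds change. And how far have the bond changes come there? Judged by how far the bond changes have come, the transition state is central. How high is the pass? The calculation puts it at a barrier of 26.2 kcal/mol in electronic energy above the minimum at the reactant end of the path at B3LYP-D3(BJ)/def2-SVP in the gas phase. Beside it stands a barrier of 30.0 kcal/mol in electronic energy above the minimum at the reactant end of the path at ωB97M-V/def2-TZVP//B3LYP-D3(BJ)/def2-SVP in the gas phase.

At what point on the path is C5-C7 half changed? C5-C7 is half changed at 44% of the stretch of the path in which the bonds change. How many stages does the path have? The path has a single stage.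

Look once more at C5 and C7. 99% into the stretch of the path in which the bonds change, the electronic energy at B3LYP-D3(BJ)/def2-SVP in the gas phase stands at 4.0 kcal/mol above the minimum at the reactant end of the path; C5-C7 is 2.54 Å long (bond order 0.12). At 99% of that stretch the path is not yet at its end: the energy there lies 17.2 kcal/mol above the minimum at the product end of the path. The step has a reaction energy in electronic energy between the minima at the two ends of the path at B3LYP-D3(BJ)/def2-SVP in the gas phase that comes to -13.2 kcal/mol.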